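`C[C:1]#[N+:8][CH-:6]/[C:5](C)=[C:2](/c1ccc(Br)cc1)[CH3:7]`

The bonds to be made and broken are H7-C1 and H7-C7, and the labelled reaction displays them: `C[C:1]#[N+:8][CH-:6]/[C:5](C)=[C:2](/c1ccc(Br)cc1)[CH3:7]>>C/[CH:1]=[N:8]/[CH:6]=[C:5](/C)[C:2](c1ccc(Br)cc1)=[CH2:7]`. H7-C1 forms and H7-C7 breaks, so H7 leaves the methyl carbon C7 and ends on C1, which carries the other methyl group of the chain's far end. The step drawn here, read from left to right, is a [1,6] shift of hydrogen from a methyl group, cis to the dipole on the far carbon of the vinyl group, to the nitrile carbon of a C-vinyl nitrile ylide, giving a 2-azatriene.

The atoms between the two carbons that exchange H7 run C1, N8, C6, C5, C2, C7. C6 carries one hydrogen, C5 a methyl group, and C2 both C7 and a phenyl ring with bromine para to the chain. The drawing asks for more than the transfer of H7: C1-N8 drops from a triple to a double bond and C2-C5 drops to a single bond, whereas C5-C6 and C7-C2 each rise to a double bond. How long are the two bonds to H7 at the saddle point? How far has each come, and where does that point lie between the two ends? What has happened to the bonds of the chain by then?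

At the ends of the path, the calculation has H7-C7 measuring 1.11 Å at the reactant end of the path and H7-C1 measuring 1.11 Å at the product end of the path. The optimised saddle point has 1.45 Å for H7-C1 and 1.29 Å for H7-C7 at the transition state. For the progress of these bonds, by bond order is meant the Wiberg bond order in the IAO basis, by charge the IAO charge, at B3LYP-D3(BJ)/def2-SVP. H7-C1 stands at 40% of its change in bond order at the transition state, and H7-C7 stands at 41% of its change in bond order. H7-C7 and H7-C1 are about equally far along at the transition state. The two forming and breaking bonds have made 40% of their change in bond order on average at the transition state, and the saddle point has a synchronicity of 0.98 at the transition state. The saddle point is central, and the path has a single stage.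

The chain at this point carries a bond order of 1.23 for C7-C2 at the transition state and a bond order of 1.44 for C2-C5. Nearer the nitrogen, the same structure has a bond order of 1.32 for C5-C6 and a bond order of 1.38 for N8-C6.

What charge does the travelling hydrogen carry on its way? The calculation assigns H7 with a charge of 0.13 e at the reactant end of the path and H7 with a charge of 0.12 e at the transition state. The carbon that receives it has C1 with a charge of -0.03 e at the reactant end of the path and C1 with a charge of 0.04 e at the transition state.

How high is the climb to this structure, and where does the step end? Unless something else is named, an energy here is an electronic energy at ωB97M-V/def2-TZVP on geometries from B3LYP-D3(BJ)/def2-SVP in the gas phase and a barrier is counted from the minimum at the reactant end of the path. The climb comes out as a 12.5 kcal/mol barrier at ωB97M-V/def2-TZVP//B3LYP-D3(BJ)/def2-SVP in the gas phase, in electronic energy, above the minimum at the reactant end of the path. Does a continuum medium alter that picture of the barrier? In one such treatment, the barrier, counted from the reactant at its lowest located minimum, rises by 1.6 kcal/mol on the way from the gas phase into the SMD (solvation model based on density) continuum model of acetonitrile, at B3LYP-D3(BJ)/def2-SVP, in electronic energy. Back in the home treatment, the step closes with a -26.6 kcal/mol reaction energy at ωB97M-V/def2-TZVP//B3LYP-D3(BJ)/def2-SVP in the gas phase, in electronic energy, between the minima at the two ends of the path.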